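The ring of atoms in which the bonds change is what I look for in this reaction: `C=C[C:8]#[N+:2][O-:7].O=C1C=CC(=O)[CH:1]=[C:4]1Cl>>C=C[C:8]1=[N:2][O:7][C@H:1]2C(=O)C=CC(=O)[C@@:4]12Cl`. At the saddle point that ring has five atoms: C8, N2 and O7 from the nitrile oxide `C=CC#[N+][O-]`, and C1 and C4 from the chloroquinone `O=C1C=CC(=O)C(Cl)=C1`.

Take the nitrile oxide first. It is a chain of carbon, nitrogen and oxygen, with a plus charge drawn on N2 and a minus charge on O7, and C8 carries a vinyl group. The chloroquinone is a six-membered ring with two carbonyl groups and two carbon-carbon double bonds. One of those double bonds has a hydrogen on each carbon. The other is C4-C1, with the chlorine on C4 and a hydrogen on C1, and this is the one that reacts.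

The two ends of the chain have to meet the two ends of that double bond, and the product `C=C[C:8]1=[N:2][O:7][C@H:1]2C(=O)C=CC(=O)[C@@:4]12Cl` tells us which way round. C8 is bonded to C4, the carbon with the chlorine, and O7 is bonded to C1, the carbon with the hydrogen. Two bonds form: C8-C4 and O7-C1. C4-C1 drops to a single bond. C8-N2 is drawn triple on the left and double on the right, and the formal charges drawn on N2 and O7 are absent from the product.

Nothing leaves. The chlorine stays on C4, which now has bonds to chlorine, C1, C8 and a carbonyl carbon. C1 keeps its hydrogen and is drawn as a stereocentre, as is C4. The vinyl group, both carbonyl groups and the other ring double bond stand in the product as they stood in the reactants.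

What does it cost to bring the two partners to that ring?

No structure was relaxed in a solvent: each number there rests on single points at the gas-phase geometries and is set against the gas phase; energies are electronic, at B3LYP-D3(BJ)/def2-SVP, the barrier counted from the complex of the two partners; 0.5 kcal/mol or less counts as about the same.

The calculation finds for this step a barrier of 17.6 kcal/mol in the gas phase.

For acetonitrile, the conductor-like model leaves the barrier unchanged to the tenth of a kcal/mol; SMD raises it by 0.2 kcal/mol: both count as about the same as in the gas phase.

For toluene, the conductor-like model lowers the barrier by 0.1 kcal/mol; SMD raises it by 0.6 kcal/mol: the first counts as about the same as in the gas phase.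

Acetonitrile and toluene leave the barrier about where the other does, 0.1 kcal/mol apart, both in the conductor-like model.

Charges are IAO charges.

The labelled atoms are C8, N2 and O7 of the nitrile oxide and C1 and C4 of the quinone ring; at them C8-C4 and O7-C1 form, C4-C1 drops to a single bond, and the bond orders of C8-N2 and N2-O7 change.

At the transition state the labelled atoms bear 0.13 e less charge, signs aside, than at the reactant end of the path.

In every 100 steps computed alike whose labelled atoms bear over 0.10 e less charge, signs aside, at the transition state, acetonitrile in the conductor-like model lowers the barrier in 30, raises it in 35 and leaves it about the same in 35: this step belongs to the 35 with about the same barrier; in SMD acetonitrile leaves this step's barrier about the same.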